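The groups can be read straight off the drawing: `CC[C:3](/[CH:9]=[C:7](/C)[O:1][C:8](C)=O)=[N:6]\C>>CC/[C:3](=[CH:9]/[C:7](C)=[O:1])[N:6](C)[C:8](C)=O`. The step drawn here, read from left to right, is a 1,5-shift of an acyl group from oxygen to nitrogen.

On the left stands an enol acetate joined to an imine. C8 is the carbonyl carbon of the acetyl group: it carries a methyl group and its own doubly bonded oxygen, and its single bond to O1 ties it to the enol. O1 sits on C7, which also bears a methyl group and is double bonded to C9, a carbon with one hydrogen. C9 is joined to C3, which carries an ethyl group and is double bonded to N6, and N6 bears a methyl group. On the right stands one molecule with a ketone and an amide: O1 is the carbonyl oxygen on C7, and N6 is the amide nitrogen, bonded to C3, its methyl group and C8. N6-C8 is the new bond, and O1-C8 breaks. C3-C9 and C7-O1 each rise to a double bond, while N6-C3 and C9-C7 each drop to a single bond.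

The energies are electronic, in the gas phase; reaction energies are differences between the reactant and the product, each at its lowest located minimum; only the level of the energy changes: the geometries are those of B3LYP-D3(BJ)/def2-SVP. For this step the calculation gives a reaction energy of -12.3 kcal/mol at B3LYP-D3(BJ)/def2-SVP and of -10.5 kcal/mol at ωB97M-V/def2-TZVP; that is a shift of +1.8 kcal/mol. Within the class, over 156 counted steps, the shift has its median at +2.6 kcal/mol; +0.7 kcal/mol to +3.4 kcal/mol holds eight of ten; this step, one of those counted, lies inside that span. With a further step of this class in hand, the class's rule gives its reaction energy at ωB97M-V/def2-TZVP as the one at B3LYP-D3(BJ)/def2-SVP plus 2.6 kcal/mol, allowing 1.9 kcal/mol, as far as that span reaches from the median; what the margin covers is the shift's spread among the counted steps, not the error of either level. On this step: -12.3 kcal/mol plus 2.6 kcal/mol gives -9.7 kcal/mol, where ωB97M-V/def2-TZVP gives -10.5 kcal/mol; the difference, 0.8 kcal/mol, is inside the margin.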